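`C[C@@H:3]([CH:8]=[O:9])[C:2](N)=O`

Two bonds carry this rearrangement: C3-C2 breaks and O9-C2 forms. The starting material is `C[C@@H:3]([CH:8]=[O:9])[C:2](N)=O`, an aldehyde with a primary amide group on the carbon next door. C3 holds a methyl group, the formyl carbon C8 and the amide carbon C2. In the product, `C/[CH:3]=[CH:8]/[O:9][C:2](N)=O`, the amide carbon has left C3 and is attached to O9, the former aldehyde oxygen. Alongside this, C3-C8 rises to a double bond and C8-O9 drops to a single bond. The whole reaction is `C[C@@H:3]([CH:8]=[O:9])[C:2](N)=O>>C/[CH:3]=[CH:8]/[O:9][C:2](N)=O`.

C2 moves from one end of the C3, C8, O9 chain to the other, so the reacting atoms C2, C3, C8 and O9 close a ring of four atoms at the transition state.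

Several things are open. How long are the old and the new bond at points along the way? Where on the path does the transition state lie? Do the bonds change in one go or with a pause between them? And how high is the climb?

Two conventions are needed for what comes next: the bond orders are of Wiberg's kind, in the IAO basis, and the level is B3LYP-D3(BJ)/def2-SVP in the gas phase and the energies are given in electronic energy, unless something else is named; a barrier is counted from the minimum at the reactant end of the path.

Start near the reactant end and look at the distance from O9 to C2 and at the bond from C3 to the amide carbon. In the calculation, 1% into the stretch of the path in which the bonds change, the electronic energy at B3LYP-D3(BJ)/def2-SVP in the gas phase stands at 25.4 kcal/mol above the minimum at the reactant end of the path; O9-C2 is 2.35 Å long (bond order 0.03), C3-C2 is 1.69 Å long (0.85).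

Now to the top of the path. Where does it stand within the stretch of bond change? The computed path says that the transition state comes at 56% of the stretch of the path in which the bonds change. As for its character, judged by how far the bond changes have come, the transition state is central.

Which of the two bonds to C2 has come further at that point? There, at the transition state, O9-C2 is less advanced than C3-C2. Each bond also has its own midpoint: C3-C2 reaches half of its change at 47% of the stretch of the path in which the bonds change, and O9-C2 reaches half of its change at 61% of that stretch.

Is there a pause anywhere between the breaking and the making? The computed profile answers that along the path the bonds change in one stage.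

Next, look beyond the top, again at the same two distances around C2. On the product side, 73% into the stretch of the path in which the bonds change, the electronic energy at B3LYP-D3(BJ)/def2-SVP in the gas phase stands at 53.1 kcal/mol above the minimum at the reactant end of the path; O9-C2 is 1.69 Å long (bond order 0.67), C3-C2 is 2.32 Å long (0.08).

What remains is the height of the climb itself. For this four-membered shift of the amide carbon the path gives a 64.7 kcal/mol barrier in electronic energy above the minimum at the reactant end of the path at B3LYP-D3(BJ)/def2-SVP in the gas phase. A single-point energy on the same geometries yields a 67.1 kcal/mol barrier in electronic energy above the minimum at the reactant end of the path at ωB97M-V/def2-TZVP//B3LYP-D3(BJ)/def2-SVP in the gas phase.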